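Notes to self, on the two ways this ring can close. Read the molecules as drawn first. The three-atom partner is `[CH:8]#[N+:7][NH-:1]`: C8 is a bare CH end, N7 sits in the middle with a plus sign, and N1 is an NH end with a minus sign. Neither end carries anything beyond its single hydrogen. The alkene is `C/[CH:2]=[CH:4]/C1OCCO1`, drawn trans. C2 carries a methyl group. C4 carries a cyclic acetal group, a ring of five atoms with two oxygens, joined to C4 through the carbon between those oxygens.

Two new bonds have to form and each end of the partner can reach either alkene carbon, so the fork comes down to which end goes to which carbon. Path 2 is drawn as `[CH:8]#[N+:7][NH-:1].C/[CH:2]=[CH:4]/C1OCCO1>>C[C@@H:2]1[NH:1][N:7]=[CH:8][C@H:4]1C1OCCO1`. Here C8-C4 forms and N1-C2 forms. In the new ring the methyl-bearing carbon stands next to the NH, and the acetal-bearing carbon stands next to C8. Path 1 is drawn as `[CH:8]#[N+:7][NH-:1].C/[CH:2]=[CH:4]/C1OCCO1>>C[C@H:2]1[CH:8]=[N:7][NH:1][C@@H:4]1C1OCCO1`. Here C8-C2 forms and N1-C4 forms. The two groups swap places: the acetal-bearing carbon now stands next to the NH, and the methyl-bearing carbon stands next to C8. On both paths C2-C4 drops to a single bond, and the product is a ring of five atoms with a double bond between C8 and N7 and the hydrogen still on N1.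

From the structures alone, the forecaster reasoned that C8 would be the end to bond first and that N1 would trail it. The forecaster argued that the acetal group on C4 should stay clear of the bond that would be furthest on. It also reasoned that the methyl group and the acetal group would both polarise the alkene so that C8 should prefer C2. The forecaster judged that these two biases would add rather than cancel. The forecaster expected that path 1 would have the lower barrier, and it guessed a figure for the gap as well.

Unless the sentence names something else, read every energy as electronic energy at ωB97M-V/def2-TZVP on geometries from B3LYP-D3(BJ)/def2-SVP in the gas phase and every barrier as measured from the separated molecules. On the direction of the gap, the blind forecast that path 1 would have the lower barrier does not hold: the barrier in electronic energy above the separated molecules at ωB97M-V/def2-TZVP//B3LYP-D3(BJ)/def2-SVP in the gas phase on path 2, 6.6 kcal/mol, is lower than that on path 1, 7.8 kcal/mol. The blind forecast of 2.0 kcal/mol for the gap by which path 1 would lie below the other, both barriers taken in electronic energy above the separated molecules at ωB97M-V/def2-TZVP//B3LYP-D3(BJ)/def2-SVP in the gas phase, came out 3.2 kcal/mol too large.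

In the calculation, the barrier in electronic energy above the separated molecules at ωB97M-V/def2-TZVP//B3LYP-D3(BJ)/def2-SVP in the gas phase of path 2 lies 1.2 kcal/mol below that of path 1, and path 2 is favoured over path 1, of the paths computed. The same two transition states also have energies from the geometry step, where the barrier in electronic energy above the separated molecules at B3LYP-D3(BJ)/def2-SVP in the gas phase on path 1, 4.0 kcal/mol, and that on path 2, 3.6 kcal/mol, are about the same. At the other end of each path stand the ring products, and the reaction energy in electronic energy between the separate, relaxed molecules of the two sides at ωB97M-V/def2-TZVP//B3LYP-D3(BJ)/def2-SVP in the gas phase on path 1, -70.0 kcal/mol, and that on path 2, -70.0 kcal/mol, are about the same.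

What do the two transition states share? Each has the reacting atoms in a ring of five atoms. Charges are IAO charges and bond orders are Wiberg bond orders in the IAO basis, at B3LYP-D3(BJ)/def2-SVP. The transition state is early in both paths, and the two paths are about the same in the mean share of their change in bond order that the two forming bonds have made and the synchronicity, all at the transition state. For the two forming bonds of the methyl-to-carbon path, C8-C2 and N1-C4 are about equally far along at the transition state of path 1.

Now the differences, atom by atom, starting with the two ends of the three-atom partner. At the carbon end, the charge on C8 at the transition state of path 1, -0.16 e, is more negative than that at the transition state of path 2, -0.13 e. At the nitrogen end, the charge on N1 at the transition state of path 1, -0.34 e, is more positive than that at the transition state of path 2, -0.38 e. Over on the alkene, the calculation has a charge of -0.12 e on C2 at the transition state of path 1 and a charge of -0.16 e on C4. The same two atoms on the other path carry a charge of -0.09 e on C2 at the transition state of path 2 and a charge of -0.17 e on C4.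

Does the charge on N1 at the transition state go along with the barrier in this pair?

In this pair the lower barrier in electronic energy above the separated molecules at ωB97M-V/def2-TZVP//B3LYP-D3(BJ)/def2-SVP in the gas phase goes with the more negative charge on N1 at the transition state.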